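`Br[C:7]#[N+:4][O-:2].C[C:1](C)=[CH:6]Cl>>C[C:1]1(C)[C:7](Br)=[N:4][O:2][C@@H:6]1Cl`

`Br[C:7]#[N+:4][O-:2].C[C:1](C)=[CH:6]C=O>>C[C:1]1(C)[C:7](Br)=[N:4][O:2][C@H:6]1C=O`

Taken from left to right as drawn, the one reaction is a 1,3-dipolar cycloaddition of a nitrile oxide to an alkene and so is the other.

One swap separates the two drawings: C6 of the alkene carries a chlorine atom in the chloro member and a formyl group in the formyl member. Now the left-hand sides. Each holds two separate molecules. One is the same nitrile oxide in both members: a bromine atom on C7, C7 triple-bonded to N4, and N4 bonded to O2, with a formal plus charge on N4 and a formal minus charge on O2. The other is the alkene, with two methyl groups on C1 and with C6 holding one hydrogen and the swapped group. Each right-hand side holds one molecule, a five-membered ring running C1, C7, N4, O2, C6. Two bonds are new there: C7-C1 forms and O2-C6 forms. C7-N4, triple on the left, is a double bond on the right, and C1-C6, double on the left, drops to a single bond. Both formal charges are gone on the right. Position of the swapped group, same for both members: directly on C6, an atom whose bonds change, at one end of the alkene double bond on the left and on the ring carbon bonded to O2 on the right.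

The reaction energies compared are electronic ones, from the single level B3LYP-D3(BJ)/def2-SVP; lower means further towards the negative; at 1.0 kcal/mol or less apart, two reaction energies are too close to call; for both members the reaction energy is taken between the separate, relaxed molecules of the two sides, right-hand side less left-hand side; in the solvent model no structure is relaxed again: reactants and products stand as optimised in the gas phase.

The reaction energies in the gas phase are -50.3 kcal/mol (the chloro member) and -43.3 kcal/mol (the formyl member); the two differ by 7.0 kcal/mol, with the chloro member the lower.

In a conductor-like polarizable continuum model of toluene the reaction energy of the chloro member is -50.6 kcal/mol and that of the formyl member -43.1 kcal/mol: the chloro member is lower in reaction energy by 7.5 kcal/mol.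

The formyl member's reaction energy less the chloro member's equals the energy of an exchange on paper, in which the formyl member's reaction runs forwards and the chloro member's backwards.

On going from the gas phase to the conductor-like model of toluene the reaction energy of the chloro member shifts by -0.3 kcal/mol, the one of the formyl member by +0.2 kcal/mol: the difference goes from +7.0 kcal/mol to +7.5 kcal/mol, a change of 0.5 kcal/mol.

Within the class (865 counted pairs from 961 reactions), 0.3 kcal/mol is the median size of a difference's change, 0.4 kcal/mol that of a reaction energy's shift; in eight pairs out of ten the change is 0.7 kcal/mol or less; of 624 pairs with a lower member in the gas phase, that member is still the lower in the conductor-like model of toluene in 589, the other one in none, and the call is too close in 35; that count includes this pair.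

For one more pair from the class, take the difference as it stands in the gas phase and use that value in the conductor-like model of toluene: eight pairs out of ten stay within 0.7 kcal/mol; the lower member stays the lower in 589 of 624 pairs that can be ranked; single reaction energies are shifted more, but less than twice as much: 0.4 kcal/mol against 0.3 kcal/mol in the median; agreement between the two settings is counted; the accuracy of the continuum model is a separate matter.

For this pair the rule is off by 0.5 kcal/mol, a miss within the 0.7 kcal/mol that covers eight pairs in ten; the ranking is the same both times: the chloro member lies lower in the gas phase and in the conductor-like model of toluene.

How often such an estimate holds was counted on some computed cases of the class; for further cases it may hold less often.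

With the geometries unchanged, a better level, ωB97M-V/def2-TZVP, gives gas-phase reaction energies of -58.0 kcal/mol for the chloro member and -53.5 kcal/mol for the formyl member.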